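Look at the groups on and next to the reacting atoms in the reaction as drawn: `C[CH:3]=[C:7]=O.CCC(C)=[C:9]=[O:4]>>CC/C(C)=[C:9]1\[C@H:3](C)[C:7](=O)[O:4]1`. The step drawn here, read from left to right, is a [2+2] cycloaddition of two ketenes to a 4-alkylidene beta-lactone (the diketene type). What sits at the reacting atoms on the left? In the ketene `C[CH:3]=[C:7]=O`, C3 bears a methyl group and a hydrogen and is doubly bonded to C7, and C7 carries a doubly bonded oxygen as well. In the ketene `CCC(C)=[C:9]=[O:4]`, C9 is doubly bonded to O4 and to a carbon that bears an ethyl group and a methyl group. And on the right? The product `CC/C(C)=[C:9]1/[O:4][C:7](=O)[C@H:3]1C` holds a ring of four atoms. Which bonds are new there? C3-C9 forms, joining the two ketenes carbon to carbon, and C7-O4 forms, joining them carbon to oxygen. What has gone from the left-hand drawing? C3-C7 drops to a single bond, and C9-O4 drops to a single bond. Now you can read each atom in the product. C7 is a carbonyl carbon bonded to C3 and O4. C9 is bonded to C3 and O4 and doubly bonded to the carbon with the ethyl and methyl groups, outside the ring. C3 bears four different groups, hydrogen, methyl, C7 and C9, and the drawing gives it a defined configuration. All energies are electronic energies in the gas phase; each reaction energy is taken between the separate, relaxed molecules of the two sides; one set of geometries, optimised at B3LYP-D3(BJ)/def2-SVP, serves both levels. For this step the calculation gives a reaction energy of -32.5 kcal/mol at M06-2X/def2-TZVP and of -34.6 kcal/mol at ωB97M-V/def2-TZVP; the shift is -2.1 kcal/mol. Among the 134 steps counted for this class, the median shift is -1.9 kcal/mol and eight of ten fall between -2.5 kcal/mol and -1.3 kcal/mol; this step, one of those counted, lies inside that span. With a further step of this class in hand, take 1.9 kcal/mol off the value at M06-2X/def2-TZVP, and the result estimates that step's reaction energy at ωB97M-V/def2-TZVP, usually to within 0.6 kcal/mol (how far that span reaches from its median); the margin tells how well the one level can stand in for the other in this class, not how accurate either is. This step by the rule: -32.5 kcal/mol less 1.9 kcal/mol comes to -34.4 kcal/mol, where ωB97M-V/def2-TZVP gives -34.6 kcal/mol, a gap of 0.2 kcal/mol, inside the margin.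

How often such an estimate holds was counted on some computed cases of the class; for further cases it may hold less often.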